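`C[C:7]#[N+:4][C-:8](c1ccccc1)[CH:5]=[CH2:3]>>C[C:7]1=[N:4][C:8](c2ccccc2)=[CH:5][CH2:3]1`

`C[C:7]#[N+:4][C-:8](F)[CH:5]=[CH2:3]>>C[C:7]1=[N:4][C:8](F)=[CH:5][CH2:3]1`

One class holds both reactions shown: taken from left to right as drawn, either one is a 1,5-electrocyclisation of a C-vinyl nitrile ylide.

Both reactions share the same five reacting atoms and the same methyl group on C7. On the left-hand side of each stands an open chain, C3, C5, C8, N4, C7, with a double bond C5-C3, a single bond C8-C5, a single bond C8-N4 and a triple bond C7-N4; N4 bears a formal positive charge and C8 a formal negative charge. The right-hand side of each is a neutral five-membered ring. Its ring atoms are C7, N4, C8, C5 and C3, and the formal charges are gone. The bond C7-C3 is new and joins the two terminal atoms of the chain. C8-C5 rises to a double bond, and C5-C3 drops to a single bond. C7-N4 is a triple bond on the left-hand side and a double bond on the right-hand side. The one group changed is the substituent on C8: a phenyl group in the phenyl member, a fluorine atom in the fluoro member. On both sides it stands on C8, an atom whose bonds change, next to N4 and C5, and one atom away from each end of the new bond C7-C3.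

The reaction energies compared are electronic ones, for the gas phase; a reaction energy is, for both members, the difference between the reactant and the product, each at its lowest located minimum, left-hand side subtracted from right-hand side; the structures of reactants and products were optimised once, at B3LYP-D3(BJ)/def2-SVP, and both levels use them; lower means further towards the negative; at 1.0 kcal/mol or less apart, two reaction energies are too close to call.

At B3LYP/def2-SVP the phenyl member shows a reaction energy of -42.6 kcal/mol, the fluoro member one of -43.5 kcal/mol; the two differ by 0.9 kcal/mol: too close to call.

The phenyl member has a reaction energy of -43.0 kcal/mol at B3LYP-D3(BJ)/def2-SVP, the fluoro member one of -45.0 kcal/mol, so that the fluoro member lies 2.0 kcal/mol lower.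

Subtracting the phenyl member's reaction energy from the fluoro member's gives the energy of a formal exchange: the fluoro member's reaction forwards, the phenyl member's backwards.

On going from B3LYP/def2-SVP to B3LYP-D3(BJ)/def2-SVP the reaction energy of the phenyl member shifts by -0.4 kcal/mol, the one of the fluoro member by -1.5 kcal/mol; with its sign, the difference is -0.9 kcal/mol before and -2.0 kcal/mol after the change, 1.1 kcal/mol apart.

In this class, where 121 pairs of 108 reactions are counted, a pair's difference changes by a median of 0.5 kcal/mol, against 0.9 kcal/mol for a reaction energy alone, both as sizes; in eight pairs out of ten the change is 0.9 kcal/mol or less; a lower member can be named at B3LYP/def2-SVP in 87 pairs: at B3LYP-D3(BJ)/def2-SVP the same member is lower in 78, the other in none, and the call is too close in 9; this pair is one of the pairs counted for the class.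

For a pair of the class that was not counted, carry the difference at B3LYP/def2-SVP over unchanged; eight times out of ten the difference at B3LYP-D3(BJ)/def2-SVP lies within 0.9 kcal/mol of that; the lower member stays the lower in 78 of 87 pairs that can be ranked; for a single reaction energy the median shift is 0.9 kcal/mol: above a difference's 0.5 kcal/mol, yet under twice that; agreement between the two settings is counted; the accuracy of either level is a separate matter.

The rule, applied to this pair, misses by 1.1 kcal/mol, outside the 0.9 kcal/mol allowed; at B3LYP/def2-SVP no lower member can be named, while at B3LYP-D3(BJ)/def2-SVP the fluoro member lies lower.

How often such an estimate holds was counted on some computed cases of the class; for further cases it may hold less often.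

On the same geometries the more reliable ωB97M-V/def2-TZVP gives reaction energies of -52.1 kcal/mol for the phenyl member and -53.9 kcal/mol for the fluoro member.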